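Which bonds have to be made and broken in `C[C-:5]1[C:3](=[CH2:8])[N@@H+:4]1C>>C[C:5](=[C:3]=[CH2:8])[NH:4]C`?

A class here gathers steps in which the same bonds change; in this step a carbon-nitrogen bond breaks and a carbon-carbon single bond becomes a double bond; its fellow members are steps that start from one molecule, from a public data set, recomputed here. Of a structure only the changing bonds, and which of them have an atom in common, decide on membership; 10 non-hydrogen atoms is the largest member's size.

Start with the drawing. N4-C3 breaks, C5-C3 rises to a double bond, and no new bond forms. The reactant is a three-membered ring of C5, C3 and N4, and it holds two formal charges on neighbouring ring atoms. N4 carries the positive charge, and beyond its two ring bonds it bears a methyl group and a hydrogen. C5 carries the negative charge and a methyl group. C3 has no hydrogen and holds a methylene end, C8, by a double bond outside the ring. Breaking N4-C3 opens the ring to a chain, and the product carries no formal charge. What is new in it is the double bond C5-C3, which stands beside the double bond to C8: the product is an allene with C3 at its centre, bonded to C5 and C8 alone. C5 now bears the methyl group and the nitrogen, and N4 is a neutral amine nitrogen with its methyl group and its hydrogen.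

Gas phase, electronic energies, barriers from the minimum at the reactant end of the path; the geometries come from B3LYP-D3(BJ)/def2-SVP. From B3LYP/def2-SVP to B3LYP-D3(BJ)/def2-SVP this step's barrier goes from 4.6 kcal/mol to 5.1 kcal/mol: by +0.5 kcal/mol. For that change the class's median is +0.2 kcal/mol over 87 steps computed alike; eight of ten lie between -0.1 kcal/mol and +0.5 kcal/mol; this step lies at the upper edge of that span. In the median the class hardly moves, by +0.2 kcal/mol: what matters is the allowance; the barrier at B3LYP-D3(BJ)/def2-SVP of a next step computed alike is estimated by its barrier at B3LYP/def2-SVP with the class's median added, give or take 0.3 kcal/mol: it held in eight of ten or more of these steps. Left as it stands, this step's 4.6 kcal/mol at B3LYP/def2-SVP lies 0.5 kcal/mol from its barrier at B3LYP-D3(BJ)/def2-SVP; with the median added the sum reads 4.8 kcal/mol and misses by 0.3 kcal/mol: within the allowance. This step belongs to the 87 steps counted.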